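The step, as drawn: `C[CH:8](C)[NH:3][C:2](C)(C)[NH:1]O>>C[C:2](C)=[NH:3].C[CH:8](C)[NH:1]O`. A class here gathers steps in which the same bonds change; in this step a carbon-nitrogen bond forms, two carbon-nitrogen bonds break and a carbon-nitrogen single bond becomes a double bond; its fellow members are steps that start from one molecule, from a public data set, recomputed here. Of a structure only the changing bonds, and which of them have an atom in common, decide on membership; 10 non-hydrogen atoms is the largest member's size.

C8-N1 has to be made, C8-N3 and C2-N1 have to be broken, and C2-N3 rises to a double bond. The reactant `C[CH:8](C)[NH:3][C:2](C)(C)[NH:1]O` is a single open-chain molecule, with every atom drawn neutral. C2 is its quaternary carbon, bearing two methyl groups and single bonds to both nitrogens, N1 and N3. N3 carries one hydrogen and C8. C8 is the isopropyl carbon, with its two methyl groups and one hydrogen. N1 carries one hydrogen and a hydroxyl oxygen. At the saddle point the reacting atoms C8, N3, C2 and N1 form a ring of four atoms. The products are two separate molecules. `C[C:2](C)=[NH:3]` is the imine of acetone: the new double bond joins C2 to N3, C2 now bears its two methyl groups and N3, and N3 bears a hydrogen and C2. `C[CH:8](C)[NH:1]O` is a hydroxylamine with an isopropyl group on nitrogen: the new bond joins C8 to N1, and N1 now bears C8 in place of C2, along with its hydrogen and hydroxyl oxygen.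

Both barriers are electronic energies in the gas phase, counted from the minimum at the reactant end of the path, on geometries from B3LYP-D3(BJ)/def2-SVP. From B3LYP/def2-SVP to B3LYP-D3(BJ)/def2-SVP this step's barrier goes from 80.8 kcal/mol to 80.2 kcal/mol: by -0.6 kcal/mol. Over 162 steps of the class, computed alike, that change has a median of -0.7 kcal/mol; its middle eight tenths run from -1.6 kcal/mol to +0.2 kcal/mol: this step lies inside that span. Here the allowance outweighs the class's median move, -0.7 kcal/mol; what carries over to a next step computed alike is the barrier at B3LYP/def2-SVP plus the class's median, with an allowance of 0.9 kcal/mol, as an estimate of the barrier at B3LYP-D3(BJ)/def2-SVP: eight of ten or more of the counted steps lay inside. Taken as it is, this step's barrier at B3LYP/def2-SVP misses the one at B3LYP-D3(BJ)/def2-SVP by 0.6 kcal/mol; adding the median gives 80.1 kcal/mol and leaves 0.1 kcal/mol: within the allowance. This step is itself among the 162 steps counted.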